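Which bonds have to be made and which broken here? Read them off the labelled atoms of the reaction as drawn: `O=[N+]([O-])c1ccc(-c2ccc[c:3](-[c:6]3[n:8][o:9][c:4](=O)[o:1]3)c2)cc1>>O=[C:4]=[O:9].O=[N+]([O-])c1ccc(-c2ccc[c:3]([N:8]=[C:6]=[O:1])c2)cc1`. As drawn, from left to right, this step is a loss of carbon dioxide from a dioxazolone to an isocyanate (the Lossen type). You make one bond, C3-N8, and you break three: C3-C6, N8-O9 and C4-O1.

What do you start from? A single molecule, `O=[c:4]1[o:9][n:8][c:6](-[c:3]2cccc(-c3ccc([N+](=O)[O-])cc3)c2)[o:1]1`, built from three rings. The first is a benzene ring with a nitro group, and para to that group it is joined to a second benzene ring. C3 belongs to this second ring, and it stands meta to the bond that joins the two benzene rings. C3 carries the third ring, a five-membered ring made up of C6, N8, O9, C4 and O1, and the attachment runs through C6. Walk around that ring and you can see what each atom bears. C6 is bonded to C3, N8 and O1. N8 stands between C6 and O9. C4 stands between O9 and O1, and it carries a carbonyl oxygen outside the ring.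

What do you end with? Two molecules, and the five-membered ring is gone. One of them is carbon dioxide, `O=[C:4]=[O:9]`: O9-C4 rises to a double bond, and C4 now bears O9 and the carbonyl oxygen alone. The other is the isocyanate `[O:1]=[C:6]=[N:8][c:3]1cccc(-c2ccc([N+](=O)[O-])cc2)c1`. C3 now bears nitrogen where it bore carbon, in the form of N8. C6-O1 rises to a double bond, and C6 now bears N8 and O1 alone. The nitro group and both benzene rings stand as drawn in the reactant.

B3LYP-D3(BJ)/def2-SVP, gas phase, for energies, geometries and harmonic frequencies alike; in this class one molecule passes through the saddle point, and both barriers count from the reactant at its lowest located minimum. The energy that vibrations keep at absolute zero, the zero-point energy, differs between starting point and saddle point: that difference is added. This reaction's barrier: 42.3 kcal/mol in electronic energy, 39.0 kcal/mol with zero-point energy; the correction is -3.3 kcal/mol. 233 reactions counted for the class: a median correction of -3.2 kcal/mol, four in five between -3.3 kcal/mol and -3.0 kcal/mol. Taking 3.2 kcal/mol off the electronic barrier of each of these reactions gave the one with zero-point energy to within 0.2 kcal/mol in at least four cases in five: the margin to keep. What the median correction gives here, 39.1 kcal/mol, misses the computed 39.0 kcal/mol by 0.1 kcal/mol: inside the margin.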